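`Fc1c(F)c(F)c([C:3]2([N+:7](=[O:8])[O-:9])CC[CH2:6]2)c(F)c1F`

Look at C3 in the reaction as drawn, `Fc1c(F)c(F)c([C:3]2([N+:7](=[O:8])[O-:9])CC[CH2:6]2)c(F)c1F>>[O:8]=[N:7][OH:9].Fc1c(F)c(F)c([C:3]2=[CH:6]CC2)c(F)c1F`: this carbon carries a nitro group, attached through N7, and a pentafluorophenyl ring. Next door stands C6, a ring methylene that bears H6 and a second hydrogen. The step drawn here, read from left to right, is a five-centre loss of nitrous acid from a nitroalkane.

The saturated ring of the starting material is a cyclobutane, made up of one carbon with two substituents and three methylene groups. The nitro group is drawn with a double bond from N7 to O8 and a single bond from N7 to O9, with the positive charge on N7 and the negative charge on O9. That charged oxygen is the one that picks up the hydrogen. Counting along the drawn bonds, the atoms H6, C6, C3, N7 and O9 make a chain, and the new H6-O9 bond joins its two ends. The H6-C6 bond breaks on one side of the chain, and the C3-N7 bond breaks in the middle of it, which takes the nitrogen off the ring. The carbon product `Fc1c(F)c(F)c([C:3]2=[CH:6]CC2)c(F)c1F` is a cyclobutene: the C6-C3 bond rises to a double bond, C3 bears the pentafluorophenyl ring and that double bond, and C6 bears one hydrogen. The other product, `O=NO`, is a neutral molecule of nitrous acid.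

Gas phase, electronic energies, barriers from the reactant at its lowest located minimum; the geometries come from B3LYP-D3(BJ)/def2-SVP. This step's barrier reads 47.6 kcal/mol at M06-2X/def2-TZVP and 46.5 kcal/mol at ωB97M-V/def2-TZVP, a move by -1.1 kcal/mol. In its class 94 steps are computed alike, median move -1.5 kcal/mol; between -1.8 kcal/mol and -1.0 kcal/mol fall eight of ten moves: this step lies inside that span. An estimate for a next step of the class computed alike: its barrier at M06-2X/def2-TZVP and the class's median on top, 0.5 kcal/mol either way, for the barrier at ωB97M-V/def2-TZVP; eight of ten or more of the counted steps bear that out. This step's own barriers, 47.6 kcal/mol at M06-2X/def2-TZVP and 46.5 kcal/mol at ωB97M-V/def2-TZVP, differ by 1.1 kcal/mol; the sum comes to 46.1 kcal/mol with the median, 0.4 kcal/mol away: within the allowance. This step belongs to the 94 steps counted.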